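`CC(C)/[CH:3]=[S+:8]/[O-:7].C1CC([CH:9]=[CH2:2])C1>>CC(C)[C@@H:3]1[S:8][O:7][C@@H:9](C2CCC2)[CH2:2]1`

`CC(C)/[CH:3]=[S+:8]/[O-:7].CC(C)O[CH:9]=[CH2:2]>>CC(C)O[C@H:9]1[O:7][S:8][C@H:3](C(C)C)[CH2:2]1`

Each of the two reactions drawn here, read from left to right, is a 1,3-dipolar cycloaddition of a sulfine (a thiocarbonyl oxide) to an alkene.

The one change between the two drawings is the group on C9: a cyclobutyl ring in the cyclobutyl member, an isopropoxy group in the isopropoxy member. The dipole is the same molecule in both. C3 carries a hydrogen and an isopropyl group and is double-bonded to S8; S8 has the positive formal charge, and O7, singly bonded to S8, has the negative one. The alkene is C9 double-bonded to C2, where C2 is a bare methylene end and C9 carries one hydrogen plus the varied group. In the cyclobutyl member that group joins C9 through a ring carbon; in the isopropoxy member it joins through its oxygen, which bears the isopropyl. Two bonds form in both reactions: C3-C2 and O7-C9. C3-S8 drops to a single bond, and so does C2-C9. The varied group therefore sits directly on an atom of a new bond. Each product is a saturated five-membered ring of one sulfur, one oxygen and three carbons. Going round it: C3, S8, O7, C9, C2. The isopropyl group stays on C3 and the varied group on C9, both carbons drawn as defined stereocentres.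

A gap is called only where it is larger than 1.0 kcal/mol; the energies in both media rest on the geometries optimised in the gas phase; every barrier below is an electronic energy at B3LYP-D3(BJ)/def2-SVP; the zero of both barriers is the separated molecules.

In the gas phase, the cyclobutyl member has a barrier of 7.3 kcal/mol and the isopropoxy member one of 2.7 kcal/mol; the gap is 4.6 kcal/mol, and the lower barrier is the isopropoxy member's.

The cyclobutyl member comes to a barrier of 8.3 kcal/mol in a conductor-like polarizable continuum model of toluene, the isopropoxy member to one of 3.9 kcal/mol; the gap is 4.4 kcal/mol, and the lower barrier is the isopropoxy member's.

From the gas phase to the conductor-like model of toluene the cyclobutyl member's barrier moves by +1.0 kcal/mol and the isopropoxy member's by +1.2 kcal/mol; the gap between the two, counted as the isopropoxy member's barrier less the cyclobutyl member's, changes from -4.6 kcal/mol to -4.4 kcal/mol, by 0.2 kcal/mol.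

With 436 pairs of 356 reactions of this class counted, a barrier's move has a median size of 1.2 kcal/mol, a gap's move one of 0.3 kcal/mol, and eight of ten gaps move by no more than 0.6 kcal/mol; counted over the 297 pairs whose gap is called in the gas phase: the same order in the conductor-like model of toluene in 272, the other order in none, too close to call in 25; this pair is one of those counted.

When a further pair of the class is taken up, the gap in the conductor-like model of toluene is estimated as the gap in the gas phase, plus or minus 0.6 kcal/mol in eight cases of ten; a single barrier is another matter: its median move, 1.2 kcal/mol, is at least twice the gap's, 0.3 kcal/mol; these numbers leave aside how near the continuum model comes to the truth.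

The gap of this pair moves by 0.2 kcal/mol, which lies within the 0.6 kcal/mol that covers eight cases of ten; the order of the two holds, with the isopropoxy member the lower in the gas phase as in the conductor-like model of toluene.

How often such an estimate holds was counted on some computed cases of the class; for further cases it may hold less often.

The members are compared by their exo transition states, and the endo ones are left out. The def2-SVP basis is too small for the bonds of oxidised sulfur. Outside that comparison, on the same geometries, the more reliable ωB97M-V/def2-TZVP gives gas-phase barriers of 18.2 kcal/mol for the cyclobutyl member and 14.1 kcal/mol for the isopropoxy member.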